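In `O=[N+]([O-])c1ccc([N:7]=[N+:1]=[N-:5])cc1.CO[CH:4]=[CH2:3]>>CO[C@H:4]1[N:7](c2ccc([N+](=O)[O-])cc2)[N:1]=[N:5][CH2:3]1`, the azide nitrogen N7 carries a 4-nitrophenyl ring, the alkene carbon C4 carries a methoxy group, and C3 is a methylene end. N7-C4 and N5-C3 form, and a ring of five atoms closes. In the second member, `Fc1c(F)c(F)c([N:7]=[N+:1]=[N-:5])c(F)c1F.CO[CH:4]=[CH2:3]>>CO[C@H:4]1[N:7](c2c(F)c(F)c(F)c(F)c2F)[N:1]=[N:5][CH2:3]1`, the same alkene meets an azide whose N7 carries a pentafluorophenyl ring. The varied group therefore stands on an atom that gains a bond. Its nitro group sits para on the ring in one member, and in the other two of the fluorines sit on the ring carbons next to the carbon bonded to N7.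

From the structures one would expect the filled orbital of the alkene to push electron density into the empty orbital of the azide, and a better acceptor should then give a lower barrier. The forecaster reasoned that the para nitro group would withdraw by conjugation through the ring into the azide chain. It thought the pentafluorophenyl group would withdraw mainly inductively, and it expected the lone pairs of the fluorines to offset part of that pull. The forecaster argued that the two ortho fluorines would sit close to the incoming alkene. The forecaster concluded that the 4-nitrophenyl azide would have the lower barrier. It judged the two aryl groups close in withdrawing strength and expected the two barriers to lie near each other.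

Unless the sentence names something else, read every energy as electronic energy at ωB97M-V/def2-TZVP on geometries from B3LYP-D3(BJ)/def2-SVP in the gas phase and every barrier as measured from the separated molecules. Turning to the two barriers, the blind forecast that the 4-nitrophenyl member would have the lower barrier does not hold: the barrier in electronic energy above the separated molecules at ωB97M-V/def2-TZVP//B3LYP-D3(BJ)/def2-SVP in the gas phase for the 4-nitrophenyl member, 18.1 kcal/mol, is higher than that for the pentafluorophenyl member, 16.7 kcal/mol. The blind forecast of 1.5 kcal/mol for the gap by which the 4-nitrophenyl member would lie below the other, both barriers taken in electronic energy above the separated molecules at ωB97M-V/def2-TZVP//B3LYP-D3(BJ)/def2-SVP in the gas phase, came out 2.9 kcal/mol too large. Read from one member to the other, the barrier in electronic energy above the separated molecules at ωB97M-V/def2-TZVP//B3LYP-D3(BJ)/def2-SVP in the gas phase of the pentafluorophenyl member lies 1.4 kcal/mol below that of the 4-nitrophenyl member.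

The varied group stands on N7. The bond to ask about is N7-C4, and then N5-C3. The bond orders are of Wiberg's kind, in the IAO basis and the charges are IAO charges, at B3LYP-D3(BJ)/def2-SVP. Taking the members in turn, N5-C3 is further along than N7-C4 at the transition state of the 4-nitrophenyl member. For the second member, at the transition state of the pentafluorophenyl member, N7-C4 is less advanced than N5-C3. Set side by side, the two members are about the same in the share of its change in bond order that N7-C4 has made, the share of its change in bond order that N5-C3 has made, the charge on N7, the charge on N5, the charge on C4 and the charge on C3, all at the transition state. Along the path, the transition state is early in both members.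

The step ends at the ring drawn in each product. For these two products, the reaction energy in electronic energy between the separate, relaxed molecules of the two sides at ωB97M-V/def2-TZVP//B3LYP-D3(BJ)/def2-SVP in the gas phase for the 4-nitrophenyl member, -32.7 kcal/mol, and that for the pentafluorophenyl member, -31.8 kcal/mol, are about the same. One pair of barriers remains, to be set beside the first. The barrier in electronic energy above the separated molecules at B3LYP-D3(BJ)/def2-SVP in the gas phase for the 4-nitrophenyl member, 10.8 kcal/mol, is higher than that for the pentafluorophenyl member, 9.7 kcal/mol.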